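Which molecule stands on each side of `O=[C:6]1[CH:2]=[C:7](C(F)(F)F)[C@H:4]1Oc1ccccc1>>O=[C:6]=[CH:2]/[C:7](C(F)(F)F)=[CH:4]\Oc1ccccc1`, and which bonds between the labelled atoms are new or gone?

The phenoxy group sits on C4, joined through its oxygen, beside one hydrogen, and the trifluoromethyl group sits on C7, the ring atom next to C4; C6, the other ring neighbour of C4, is the carbonyl carbon. As drawn, from left to right, this step is an electrocyclic ring opening of a cyclobutenone to a vinylketene.

The reactant `O=[C:6]1[CH:2]=[C:7](C(F)(F)F)[C@H:4]1Oc1ccccc1` is a four-membered ring of C6, C2, C7 and C4, with its carbon-carbon double bond between C2 and C7 and a stereocentre at C4. The product `O=[C:6]=[CH:2]/[C:7](=[CH:4]\Oc1ccccc1)C(F)(F)F` is an open chain, and the two sides are isomers, one molecule on each. C6-C4 breaks, and with it the ring is lost. No bond forms between atoms that are apart on the left. C6-C2 rises to a double bond, and C6 then carries two double bonds, one to its oxygen and one to C2: this is the ketene unit. C2-C7 drops to a single bond, which joins the ketene unit to the alkene. C7-C4 rises to a double bond, and the trifluoromethyl group and the phenoxy group stand on its two ends. The stereocentre at C4 is gone on the right, and across C7-C4 the product is drawn with the phenoxy oxygen cis to C2 and trans to the trifluoromethyl group.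

Everything here is at B3LYP-D3(BJ)/def2-SVP in the gas phase, the geometries and harmonic frequencies too; the two reaction energies told here are taken between the reactant and the product, each at its lowest located minimum, as the product side's energy less the reactant side's; throughout this class one molecule becomes another; each species counts as an ideal gas at 1 atm, 298.15 K. This step's reaction energy: -13.2 kcal/mol in electronic energy, -15.6 kcal/mol in free energy; the correction is -2.4 kcal/mol. -1.8 kcal/mol is the entropy term by itself: with the count of molecules unchanged, translation carries over and rotation nearly so; zero-point energy and thermal enthalpy make up the other -0.6 kcal/mol of the correction. Across all classes, over 14,077 computed steps in which one molecule becomes another (none larger than 26 non-hydrogen atoms), the middle one of the corrections is 0.0 kcal/mol; four in five stay between -1.7 kcal/mol and +2.8 kcal/mol; for any such step of a class not counted here the electronic reaction energy stands as the estimate; margin 2.8 kcal/mol. For the 919 steps counted in this class alone the correction has a median of -1.8 kcal/mol and spans -2.7 kcal/mol to -0.9 kcal/mol in four cases of five; the step told here stands inside that range. On a further step of the class the estimate of the reaction energy in free energy is its electronic reaction energy less 1.8 kcal/mol, give or take 0.9 kcal/mol, as far as that range reaches from the median; neither margin says how accurate a reaction energy is at this level: each measures the spread of the correction. This step by the coarser rule: -13.2 kcal/mol unchanged, against -15.6 kcal/mol from the calculation, a gap of 2.4 kcal/mol, inside that rule's margin of 2.8 kcal/mol. Worked with the class's median, -13.2 kcal/mol less 1.8 kcal/mol comes to -15.0 kcal/mol, 0.6 kcal/mol from the computed -15.6 kcal/mol, inside the class's margin of 0.9 kcal/mol; of the two the class's rule lands nearer.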